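What can be read off the drawings before any energy is asked for? In `Br[C:1]#[N+:2][O-:4]` a bromine sits on C1, and the formally negative O4 hangs on the formally positive N2. In `CS[CH:6]=[CH2:3]` the methylthio group stands on C6, while C3 is an unsubstituted methylene end. In the product `CS[C@H:6]1[O:4][N:2]=[C:1](Br)[CH2:3]1` two new bonds are drawn: C1-C3 forms and O4-C6 forms. The reacting atoms make a ring of five atoms at the saddle point.

How high would one place the saddle point from the structures alone? The forecaster reasoned that bromine pulls electrons from C1 and lowers the empty frontier orbital of the dipole. It reasoned that the methylthio group pushes up the filled orbital of the alkene, so that the pair should react more easily than a plain alkene with a plain dipole. For the reaction energy, the forecaster argued that pi bonds are traded for two sigma bonds in an easy ring, and it expected a strong release of energy.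

Before any number, its convention has to be known: what follows is electronic energy at ωB97M-V/def2-TZVP on geometries from B3LYP-D3(BJ)/def2-SVP in the gas phase wherever nothing else is named, with each barrier counted from the separated molecules. For this saddle point the calculation gives a barrier of 7.8 kcal/mol in electronic energy above the separated molecules at ωB97M-V/def2-TZVP//B3LYP-D3(BJ)/def2-SVP in the gas phase. On the height of the climb, the blind forecast of 12.0 kcal/mol for the barrier in electronic energy above the separated molecules at ωB97M-V/def2-TZVP//B3LYP-D3(BJ)/def2-SVP in the gas phase lies 4.2 kcal/mol over the calculated value. The two sides of the equation are separated by a -58.9 kcal/mol reaction energy in electronic energy between the separate, relaxed molecules of the two sides at ωB97M-V/def2-TZVP//B3LYP-D3(BJ)/def2-SVP in the gas phase. The blind forecast of -45.0 kcal/mol for the reaction energy in electronic energy between the separate, relaxed molecules of the two sides at ωB97M-V/def2-TZVP//B3LYP-D3(BJ)/def2-SVP in the gas phase lies 13.9 kcal/mol over the calculated value.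

From where else can the count start? The two partners form a complex, and from that zero the same saddle point shows a barrier of 13.1 kcal/mol in electronic energy above the complex of the two partners at ωB97M-V/def2-TZVP//B3LYP-D3(BJ)/def2-SVP in the gas phase. At the level of the geometries, counted from the complex of the two partners the barrier in electronic energy at B3LYP-D3(BJ)/def2-SVP in the gas phase is 7.4 kcal/mol higher than counted from the separated molecules. The depth of the complex is no sharp number here: in a double-zeta basis close partners borrow each other's basis functions, and that lowers both the complex and the transition state by a few kcal/mol against the separated molecules.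

What do other levels make of the same geometries? Side by side, with the saddle point and the minima on both sides kept as optimised at B3LYP-D3(BJ)/def2-SVP, the barrier in electronic energy above the separated molecules in the gas phase comes to 2.1 kcal/mol at B3LYP-D3(BJ)/def2-SVP, 3.7 kcal/mol at B3LYP-D3(BJ)/def2-TZVP, 7.4 kcal/mol at ωB97X-D/def2-SVP, 9.3 kcal/mol at ωB97X-D/def2-TZVP and 7.8 kcal/mol at ωB97M-V/def2-TZVP.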